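`C[C:2]#[N+:5][CH-:4]/[C:8](C1CCC1)=[N:3]/C`

The bonds to track are C2-N3, C2-N5, C8-N3 and C4-C8, in `C[C:2]#[N+:5][CH-:4]/[C:8](C1CCC1)=[N:3]/C>>C[c:2]1[n:5][cH:4][c:8](C2CCC2)[n:3]1C`. The step drawn here, read from left to right, is a ring closure of a C-imidoyl nitrile ylide to an imidazole.

Start with the reactant. Its reacting atoms form an open chain of five, in the order C2, N5, C4, C8, N3. C2 bears a methyl group and is joined to N5 by a triple bond. N5 carries the formal positive charge. C4 carries the formal negative charge and one hydrogen, and it has single bonds to N5 and to C8. C8 bears the cyclobutyl group and is joined to N3 by a double bond. N3 bears the second methyl group. The two ends of the chain are C2 and N3, so these are the atoms that have to meet.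

Of the four bonds, C2-N3 is the one absent from the reactant, and C2-N3 forms in this step. Nothing breaks as drawn: the other three bonds stay in place and change order. Taking one Kekulé drawing of the product, C2-N5 goes from triple to double, C8-N3 drops to a single bond, and C4-C8 rises to a double bond.

The product is a neutral five-membered ring, closed by the new bond, and the formal charges of the reactant are gone. In it C2 bears its methyl group and stands between N5 and N3, N3 keeps the second methyl group, C8 keeps the cyclobutyl group, and C4 keeps its hydrogen.

Gas phase, electronic energies, barriers from the reactant at its lowest located minimum; the geometries come from B3LYP-D3(BJ)/def2-SVP. 1.2 kcal/mol at B3LYP-D3(BJ)/def2-SVP, 1.6 kcal/mol at B3LYP-D3(BJ)/def2-TZVP: this step's barrier moves by +0.4 kcal/mol between the two. Among the 40 steps of its class computed alike the median move is +0.4 kcal/mol; between -0.1 kcal/mol and +0.7 kcal/mol lie eight of ten: this step lies inside that span. The class's median move, +0.4 kcal/mol, is small: what counts on a next step of this class computed alike is the allowance: the barrier at B3LYP-D3(BJ)/def2-SVP with the median added came within 0.5 kcal/mol of the barrier at B3LYP-D3(BJ)/def2-TZVP in eight of ten or more of these steps. For this step the sum is 1.6 kcal/mol and the barrier at B3LYP-D3(BJ)/def2-TZVP 1.6 kcal/mol: 0.0 kcal/mol apart, within the allowance; without the median added the miss is 0.4 kcal/mol; this step is one of the 40 steps counted.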